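I start at the reactant end of the path, where every bond stands as drawn. The step as drawn is `C[C:6](c1ccccc1)=[N+:4]=[N-:9].FC(F)(F)[C:1]#[CH:3]>>C[C@@:6]1(c2ccccc2)[N:4]=[N:9][CH:3]=[C:1]1C(F)(F)F`.

As drawn, from left to right, this step is a 1,3-dipolar cycloaddition of a diazo compound to an alkyne.

I take the left side. In `C[C:6](c1ccccc1)=[N+:4]=[N-:9]`, C6 carries a methyl group and a phenyl ring. C6 is doubly bonded to N4, and N4 is doubly bonded to N9. N4 has the formal positive charge, N9 the formal negative one. Then comes `FC(F)(F)[C:1]#[CH:3]`. C1 and C3 are joined by a triple bond. C1 carries the trifluoromethyl group, C3 carries one hydrogen.

Now the right side, `C[C@@:6]1(c2ccccc2)[N:4]=[N:9][CH:3]=[C:1]1C(F)(F)F`. This molecule holds a five-membered ring. I walk round it: C6 to N4, N4 to N9, N9 to C3, C3 to C1, C1 back to C6. C6 keeps its methyl group and its phenyl ring, and it is now a ring carbon with four single bonds. The trifluoromethyl group stays on C1, the hydrogen stays on C3.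

I can name the changes in the drawing. C6-C1 forms. N9-C3 forms. C6-N4 drops to a single bond. C1-C3 drops to a double bond. The formal charges on N4 and N9 are gone as drawn.

That settles what must happen. The path itself I cannot read off the drawing. To follow it I fix my terms. Unless something else is named, barriers are counted from the complex of the two partners and given in electronic energy, in the gas phase, at B3LYP-D3(BJ)/def2-SVP. Also, by bond order is meant the Wiberg bond order in the IAO basis, by charge the IAO charge.

Along the path the bonds change in one stage. I hold on to the two new bonds, C6-C1 and N9-C3. Do they change together or one after the other? Along the path C6-C1 and N9-C3 change together. At what point of the stretch does each reach half of its change? C6-C1 reaches half of its change at 53% of the stretch of the path in which the bonds change, and N9-C3 reaches half of its change at 55% of that stretch.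

Where does the transition state lie? The transition state is reached at 35% of that stretch. I check C6-C1 and N9-C3 at that spot. 35% into the stretch of the path in which the bonds change, the electronic energy at B3LYP-D3(BJ)/def2-SVP in the gas phase stands at 13.4 kcal/mol above the complex of the two partners; C6-C1 is 2.33 Å long (bond order 0.25), N9-C3 is 2.24 Å long (0.28). Which of the two has come further there? C6-C1 and N9-C3 are about equally far along at the transition state. How far have the bond changes come overall? Judged by how far the bond changes have come at the transition state, 25% on average (under 40% early, over 60% late), the transition state is early; the per cent of the stretch says where it lies on the way, which is another measure. How high is the climb? The calculation gives a 13.4 kcal/mol barrier at B3LYP-D3(BJ)/def2-SVP in the gas phase, in electronic energy, above the complex of the two partners. Beside it stands a 15.1 kcal/mol barrier at ωB97M-V/def2-TZVP//B3LYP-D3(BJ)/def2-SVP in the gas phase, in electronic energy, above the complex of the two partners.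

Now I return to the atoms C6 and C1, and to N9 and C3. 73% into the stretch of the path in which the bonds change, the electronic energy at B3LYP-D3(BJ)/def2-SVP in the gas phase stands at 8.5 kcal/mol below the complex of the two partners; C6-C1 is 1.88 Å long (bond order 0.74), N9-C3 is 1.81 Å long (0.78).

The path goes on beyond the point at 73% of that stretch: the energy there is still 38.4 kcal/mol above the minimum at the product end of the path. The step as a whole comes to a -46.9 kcal/mol reaction energy at B3LYP-D3(BJ)/def2-SVP in the gas phase, in electronic energy, between the minima at the two ends of the path.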